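Let us start with what stands on the board. The acid is `C[CH:8]([C:7](O)=[O:5])[C:1](C)(C)O`. C8 is a methine carbon bearing a methyl group. On one side of it sits C7, the carboxyl carbon, with its hydroxyl group and the carbonyl oxygen O5. On the other side sits C1, a carbon bearing two methyl groups and a hydroxyl group. The second molecule is water, `[OH2:2]`, with O2 and H2 as its reacting atoms. The product is `C[CH:8]([OH:2])[C:7](O)([OH:5])[C:1](C)(C)O`.

We compare the two drawings bond by bond. C1-C8 breaks and C7-C1 forms, so C1 moves with all its groups from C8 over to the carboxyl carbon. C8-O2 forms, which puts a hydroxyl group on C8. O2-H2 breaks and O5-H2 forms, so the hydrogen passes from water to the former carbonyl oxygen. C7-O5 drops to a single bond. C7 ends up with two carbon-oxygen single bonds.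

What would somebody say who sees only these drawings? The forecaster reasoned that the shift of C1 is the driving event. It reasoned that C8 would become electron-deficient as C1 leaves, and that only then would O2 have a reason to bind it. H2 was expected to reach O5 as that oxygen picks up negative character from the incoming carbon. The forecaster concluded that the carbon-carbon reorganisation would come first and the water addition would trail, so that the path would run through its saddle point in two distinguishable stages. The forecaster judged that the saddle point should be central, since the migrating bond would be midway while the bond from O2 would only be starting. For the height, the forecaster argued that a neutral acid without ionisation would offer a weakly electrophilic carboxyl carbon and a poor migrating group, and that the proton transfer would be geometrically awkward.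

Now we walk the path. Two conventions before anything else: the charges are IAO charges and the bond orders are of Wiberg's kind, in the IAO basis. And for the energies: unless something else is named, an energy here is an electronic energy at B3LYP-D3(BJ)/def2-SVP in the gas phase, and a barrier is counted from the complex of the two partners.

At our opening stop we look at the two bonds to C1 and at what the water is doing beside them: 26% into the stretch of the path in which the bonds change, the electronic energy at B3LYP-D3(BJ)/def2-SVP in the gas phase stands at 53.9 kcal/mol above the complex of the two partners; C7-C1 is 2.27 Å long (bond order 0.13), C8-O2 is 2.68 Å long (0.01), O5-H2 is 1.92 Å long (0.06), C1-C8 is 2.20 Å long (0.49), O2-H2 is 0.97 Å long (0.82).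

Where does the top lie? In the calculation the transition state comes at 63% of the stretch of the path in which the bonds change. The reacting atoms form a ring of six atoms there. The climb up to it amounts to a 75.0 kcal/mol barrier in electronic energy above the complex of the two partners at B3LYP-D3(BJ)/def2-SVP in the gas phase. The single point on the same geometry yields a 78.5 kcal/mol barrier in electronic energy above the complex of the two partners at ωB97M-V/def2-TZVP//B3LYP-D3(BJ)/def2-SVP in the gas phase. On the height, then, the blind forecast of 62.0 kcal/mol for the barrier in electronic energy above the complex of the two partners at B3LYP-D3(BJ)/def2-SVP in the gas phase came out 13.0 kcal/mol too low.

Beyond the top we turn to the water. What have O2 and H2 done by the next stop? There 76% into the stretch of the path in which the bonds change, the electronic energy at B3LYP-D3(BJ)/def2-SVP in the gas phase stands at 68.4 kcal/mol above the complex of the two partners; C7-C1 is 1.69 Å long (bond order 0.77), C8-O2 is 1.99 Å long (0.52), O5-H2 is 1.40 Å long (0.33), C1-C8 is 2.48 Å long (0.05), O2-H2 is 1.12 Å long (0.55).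

How do the five changes line up over the whole stretch? For the migration itself, along the path C1-C8 changes before C7-C1. For the hydrogen, along the path O5-H2 and O2-H2 change together. As to the carbon shift against the capture by water, the blind forecast that C7-C1 would change before C8-O2 along the path holds: along the path C7-C1 changes before C8-O2.

Does that sequence divide the path into parts? The forecast that the path would run in two stages does not hold: the path runs in one stage.

That leaves the position of the saddle point: the forecast that the transition state would be central does not hold: judged by how far the bond changes have come, the transition state is early.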